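Start with the single change between the two structures. The hydrogen member is `C[C:8]1=[CH:6][CH2:5][N:1]=[N:4]1` and the amino member is `C[C:8]1=[CH:6][CH:5](N)[N:1]=[N:4]1`. You see the same ring of five atoms in each, the same methyl group on C8, and one hydrogen on C5 replaced by an amino group. Where does that group sit relative to the reacting atoms? Directly on one of them. C5 is an end of the one bond that breaks, C5-N1. With labels, the hydrogen member reads `C[C:8]1=[CH:6][CH2:5][N:1]=[N:4]1>>C[C:8](=[N+:4]=[N-:1])[CH:6]=[CH2:5]`, and the amino member reads `C[C:8]1=[CH:6][CH:5](N)[N:1]=[N:4]1>>C[C:8](=[N+:4]=[N-:1])/[CH:6]=[CH:5]/N`.

Follow the drawing round the ring. C5-N1 breaks. C5-C6 rises to a double bond. C8-C6 drops to a single bond. C8-N4 rises to a double bond. What leaves the ring closed in the reactant is gone in the product, an open chain that carries the two nitrogen atoms on C8.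

Now put the open points as questions. What does the amino group do to the barrier? How far has C5-N1 come at each transition state? What charge sits on each of its two ends?

Before any energy, the convention: barriers are counted from the minimum at the reactant end of the path; unless something else is named they are given in electronic energy, in the gas phase, at ωB97M-V/def2-TZVP//B3LYP-D3(BJ)/def2-SVP. With that fixed, going from the hydrogen member to the amino member lowers the barrier in electronic energy above the minimum at the reactant end of the path at ωB97M-V/def2-TZVP//B3LYP-D3(BJ)/def2-SVP in the gas phase by 4.8 kcal/mol, from 41.1 kcal/mol to 36.3 kcal/mol.

Next you look at each transition state, where the reacting atoms form a ring of five atoms. One more convention is needed for that: the charges are IAO charges and the bond orders are of Wiberg's kind, in the IAO basis, at B3LYP-D3(BJ)/def2-SVP. The group stands on C5. The bond to ask about is C5-N1. In the parent ring, C5-N1 has covered 62% of the way to its product bond order at the transition state of the hydrogen member. With the amino group in place, C5-N1 has covered 67% of the way to its product bond order at the transition state of the amino member. As for the position along the path, the transition state is late in both members.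

What about the carbon that bears the group? On that atom, the charge on C5 at the transition state of the amino member, -0.05 e, is more positive than that at the transition state of the hydrogen member, -0.34 e. And the nitrogen that departs from it? There, the charge on N1 at the transition state of the hydrogen member, -0.10 e, is more positive than that at the transition state of the amino member, -0.19 e.

Where does the step end for each member? At the product end, the reaction energy in electronic energy between the minima at the two ends of the path at ωB97M-V/def2-TZVP//B3LYP-D3(BJ)/def2-SVP in the gas phase for the hydrogen member, 17.4 kcal/mol, is higher than that for the amino member, 15.2 kcal/mol.

One question remains for you. Does the charge on N1 at the transition state go along with the barrier in this pair?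

In this pair the lower barrier in electronic energy above the minimum at the reactant end of the path at ωB97M-V/def2-TZVP//B3LYP-D3(BJ)/def2-SVP in the gas phase goes with the more negative charge on N1 at the transition state.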